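Which five atoms make up the ring in which the bonds change at the saddle point? You can read them off the reaction as drawn: `[N-:9]=[N+:4]=[O:6].CCC[CH:8]=[CH2:1]>>CCC[C@H:8]1[N:9]=[N:4][O:6][CH2:1]1`.

As drawn, from left to right, this step is a 1,3-dipolar cycloaddition of nitrous oxide to an alkene.

The five are N9, N4, O6, C1 and C8. What do you have at the start? One molecule is a chain of three atoms: N9 at one end carries the negative formal charge, N4 in the middle carries the positive one, and O6 stands at the other end. The other is an alkene, with C1 as its methylene end, double-bonded to C8; C8 bears a propyl chain and one hydrogen. Which bonds change? O6-C1 forms, N9-C8 forms, and both O6-N4 and C1-C8 drop to a single bond. The new ring of `CCC[C@@H:8]1[CH2:1][O:6][N:4]=[N:9]1` carries no formal charges, and C8 is now a stereocentre.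

B3LYP-D3(BJ)/def2-SVP, gas phase, for energies, geometries and harmonic frequencies alike; in this class two molecules meet at the saddle point, and both barriers count from the separated molecules. Vibrations keep half a quantum each even at absolute zero: the zero-point energy; its change on the way to the saddle point goes into the barrier. A correction of +1.2 kcal/mol leads from this step's barrier of 23.6 kcal/mol in electronic energy to 24.8 kcal/mol with zero-point energy. Four in five of 284 counted steps of the class show a correction from +0.7 kcal/mol to +1.2 kcal/mol, median +1.0 kcal/mol; this step's correction lies at the upper end of that range. An estimate for a further step of the class: its electronic barrier and 1.0 kcal/mol on top, give or take 0.3 kcal/mol; at least four counted steps in five bear that out. Applied here the rule yields 24.6 kcal/mol, the calculation 24.8 kcal/mol; that leaves 0.2 kcal/mol, which is inside the margin.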